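Bonds to make and break in `COC(=O)[C:8](=[CH2:5])/[CH:9]=[CH:7]/COC/[CH:3]=[CH:1]/F>>COC(=O)[C:8]1=[CH:9][C@@H:7]2COC[C@@H:3]2[C@@H:1](F)[CH2:5]1`: C5-C1 forms, C7-C3 forms, and no bond breaks outright. As drawn, from left to right, this step is an intramolecular Diels-Alder reaction.

Reading the reactant `[CH2:5]=[C:8](/[CH:9]=[CH:7]/COC/[CH:3]=[CH:1]/F)C(=O)OC` from the ester end. The methyl ester group hangs on C8. C8 is doubly bonded to C5, a bare methylene end, and singly bonded to C9. C9 is doubly bonded to C7. That gives the diene, running C5, C8, C9, C7, with the ester on the inner carbon C8 and hydrogen alone on the inner carbon C9. From C7 a link runs through a methylene, an ether oxygen and a second methylene to C3. C3 is doubly bonded to C1, and C1 carries the fluorine. That alkene is the dienophile, tied to the diene within one molecule. Both internal double bonds are drawn trans.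

Now the bookkeeping, bond by bond. The new bond C5-C1 joins the methylene end of the diene to the carbon with the fluorine. The new bond C7-C3 joins the two carbons that hold the ends of the link. C5-C8 drops to a single bond. C9-C7 drops to a single bond. C1-C3 drops to a single bond. C8-C9 rises to a double bond.

The product `COC(=O)[C:8]1=[CH:9][C@@H:7]2COC[C@@H:3]2[C@@H:1](F)[CH2:5]1` has a six-membered carbocycle fused to a five-membered ring that holds the ether oxygen. Walking round the carbocycle: C8, C9, C7, C3, C1, C5, and back to C8. The link of the reactant closes the oxygen ring through C7-C3, the new bond shared by both rings. The ester stays on C8, which is now doubly bonded to C9. The fluorine stays on C1, with C3 on one side and C5 on the other. C5 ends up as a ring methylene between C1 and C8. C7, C3 and C1 are drawn as stereocentres in the product, each with one hydrogen.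

Tally of what the reacting atoms bear: the ester on C8, fluorine on C1, the methylenes of the link on C7 and C3, and hydrogen alone on C5 and C9.

A bond's progress is the share made of its change in Wiberg bond order from end to end of the path; the energies, electronic, in the gas phase, at B3LYP-D3(BJ)/def2-SVP, count from the minimum at the reactant end of the path. The step has a barrier of 19.4 kcal/mol and a reaction energy of -43.7 kcal/mol. The saddle point has C5-C1 at 2.18 Å (bond order 0.37) and C7-C3 at 2.33 Å (bond order 0.29). There the two forming bonds have come 33% of their way on the mean; in its class, 166 steps computed alike, the median is 35% and eight of ten lie between 33% and 38%: this step lies at the lower edge of that span, within a point of its end. Halved at the median of their reaction energies, -36.3 kcal/mol, these steps show a median of 34% at the saddle points of the more downhill half and of 37% in the other half: in this class the bonds have come less far at the saddle points of the more downhill steps; this step is of the more downhill half. Three classes, computed alike and ordered by their median reaction energies, each with that median and, behind it, the median of how far the bonds have come at its saddle points: this step's own class, 166 steps: -36.3 kcal/mol, 35%; 120 steps of the kind a propargyl Claisen-type [3,3]-sigmatropic rearrangement to an allene: -24.9 kcal/mol, 38%; 71 steps of the kind a 1,3-dipolar cycloaddition of nitrous oxide to an alkene: +0.9 kcal/mol, 42%. A next step of this step's class has 3 points to allow for around the class's median: eight of ten or more of its steps keep within that; less far the more downhill that next step is. At the more reliable ωB97M-V/def2-TZVP the median reaction energy for the 1,3-dipolar cycloaddition of nitrous oxide to an alkene would be about -5 kcal/mol in place of +0.9 kcal/mol, so over half of the steps counted for it are downhill, not uphill.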